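Take the step `CC/C(C)=[N:2]\[OH:6]>>CC[C+](C)[NH:2][O-:6]`, in which H6 stands on O6 in the reactant and on N2 in the product. How high is the barrier above the reactant, and what is the reaction energy? The data set of Grambow, Pattanaik and Green gives the saddle point and the energies at ωB97X-D3/def2-TZVP: electronic energies in the gas phase, each side as the set optimised it. Ours, at B3LYP-D3(BJ)/def2-SVP on the set's geometries, are the bond orders (Wiberg, IAO basis), the IAO charges and any energy named at that level. The set checked that the motion of the imaginary mode fits the bonds that change, and it reports no path followed down from the saddle point.

What has to be known before any energy? The bonds. As drawn, O6-H6 breaks and N2-H6 forms. N2 and O6 are bonded to each other, so the reacting atoms close a ring of three atoms at the saddle point.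

What would one guess from the structures alone? The forecaster reasoned that a hydrogen bridging two directly bonded atoms would meet very acute angles and weak overlap with both partners. It reasoned that H6 would also have to swing over a considerable distance to reach the lone pair on nitrogen. The forecaster concluded that both factors should make the barrier very high. The forecaster pictured H6 as an almost symmetric bridge, with both partial bonds stretched and the forming one expected to be very slightly the longer.

Where does H6 sit at the saddle point? A reference is needed for each bond: the optimised structures have an O6-H6 distance of 0.96 Å in the reactant and an N2-H6 distance of 1.02 Å in the product. Between them the saddle point shows N2-H6 at 1.12 Å and O6-H6 at 1.28 Å at the transition state. On the bond to nitrogen, the forecast of 1.30 Å for N2-H6 is 0.18 Å longer than the calculated value. The forecast of 1.26 Å for O6-H6 is 0.02 Å shorter than the calculated value and counts as a hit.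

Lengths are one measure; what do the bond orders say? The calculation finds N2-H6 with a bond order of 0.55 and O6-H6 with a bond order of 0.28. As shares of the change: N2-H6 has made 64% of its change in bond order, and O6-H6 has made 72% of its change in bond order. This is a late transition state.

Is this a hydrogen in motion? The mode analysis has a single imaginary frequency of 1955i cm-1.

Now the energies. The climb comes out as a 55.2 kcal/mol barrier above the reactant. For this height, the blind forecast of 58.0 kcal/mol for the barrier lies 2.8 kcal/mol over the calculated value. What does the product side cost? The computed balance is a reaction energy of 9.5 kcal/mol. For the way back there is a reverse barrier above the product that comes to 45.7 kcal/mol.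

The answer: a barrier of 55.2 kcal/mol above the reactant at ωB97X-D3/def2-TZVP; a reaction energy of 9.5 kcal/mol at ωB97X-D3/def2-TZVP.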